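Let me read the structures before anything else. Both reactants, `Fc1ccc([C@@H:4]2[CH2:1][CH:3]=[N:2]2)cc1` and `CC(C)[C@H:4]1[CH2:1][CH:3]=[N:2]1`, are four-membered rings with one carbon-nitrogen double bond. I label the ring. N2 is doubly bonded to C3, C3 is joined to the methylene C1, C1 is joined to C4, and C4 closes the ring back to N2. The group that varies sits on C4. One member carries 4-fluorophenyl there, the other carries isopropyl. Nothing else differs.

Now the bonds, one at a time. C1-C4 breaks. C1-C3 rises to a double bond. N2-C4 rises to a double bond. C3-N2 drops to a single bond. The products, `[CH2:1]=[CH:3]/[N:2]=[CH:4]/c1ccc(F)cc1` and `[CH2:1]=[CH:3]/[N:2]=[CH:4]/C(C)C`, are open chains. I place the change exactly: the group stands on an atom that loses a bond, and that atom ends up in a new double bond to N2.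

What would the drawings alone suggest? The forecaster reasoned that C4 would develop a p orbital in the transition state. It reasoned that a group able to share that density through conjugation should lower the energy of that transition state. It expected the 4-fluorophenyl group to do this. It thought the isopropyl group would offer only weak help. The forecaster expected the 4-fluorophenyl member to open with the lower barrier, and it guessed a size for the gap.

What follows is electronic energy at ωB97M-V/def2-TZVP on geometries from B3LYP-D3(BJ)/def2-SVP in the gas phase wherever nothing else is named, with each barrier counted from the reactant at its lowest located minimum. Now the ranking of the two barriers. The blind forecast that the 4-fluorophenyl member would have the lower barrier holds: the barrier in electronic energy above the reactant at its lowest located minimum at ωB97M-V/def2-TZVP//B3LYP-D3(BJ)/def2-SVP in the gas phase for the 4-fluorophenyl member, 29.4 kcal/mol, is lower than that for the isopropyl member, 34.3 kcal/mol. On the size of the gap, the blind forecast of 3.0 kcal/mol for the gap by which the 4-fluorophenyl member would lie below the other, both barriers taken in electronic energy above the reactant at its lowest located minimum at ωB97M-V/def2-TZVP//B3LYP-D3(BJ)/def2-SVP in the gas phase, came out 1.9 kcal/mol too small, which counts as a hit. I write the difference down plainly: the barrier in electronic energy above the reactant at its lowest located minimum at ωB97M-V/def2-TZVP//B3LYP-D3(BJ)/def2-SVP in the gas phase of the isopropyl member lies 4.9 kcal/mol above that of the 4-fluorophenyl member.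

Now I look inside each transition state. The bond orders are of Wiberg's kind, in the IAO basis and the charges are IAO charges, at B3LYP-D3(BJ)/def2-SVP. The transition state is central in both members. I start where the change was made, at the bond that leaves C4, and I take the methylene carbon at its other end. The two members are about the same in the C1-C4 distance and the charge on C1, all at the transition state. Then I go to the atom that bears the group. On that atom, the charge on C4 at the transition state of the 4-fluorophenyl member, 0.03 e, is more negative than that at the transition state of the isopropyl member, 0.06 e.

Where does each step end? I turn to the open chains. The reaction energy in electronic energy between the separate, relaxed molecules of the two sides at ωB97M-V/def2-TZVP//B3LYP-D3(BJ)/def2-SVP in the gas phase for the isopropyl member, -5.4 kcal/mol, is higher than that for the 4-fluorophenyl member, -9.6 kcal/mol. One more pair of barriers remains. The barrier in electronic energy above the reactant at its lowest located minimum at B3LYP-D3(BJ)/def2-SVP in the gas phase for the 4-fluorophenyl member, 25.5 kcal/mol, is lower than that for the isopropyl member, 31.7 kcal/mol.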